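Which number should I quote as the barrier of this step?

Look at the bonds in `C/[N+:5]([CH2-:1])=[CH:8]/C.C/[CH:4]=[CH:9]/OC(F)(F)F>>C[N:5]1[CH2:1][C@@H:9](OC(F)(F)F)[C@H:4](C)[C@@H:8]1C`: C8-C4 and C1-C9 form, C8-N5 drops to a single bond, and C4-C9 drops to a single bond. As drawn, from left to right, this step is a 1,3-dipolar cycloaddition of an azomethine ylide to an alkene. C1, N5, C8, C4 and C9 end up in a ring of five atoms, with a methyl group on each of N5, C4 and C8, and on C9 the oxygen that carries the trifluoromethyl group. The transition state is exo, and its reacting atoms form a ring of five atoms. Endo and exo go by the alkene's methyl group here, and not by its ether group.

One saddle point carries several correct numbers, and your question opens into three others. How high does it lie? What becomes of that height as we go from bare electronic energy to free energy? And from where do we start the count?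

To begin, unless the sentence names something else, read every energy as electronic energy at ωB97M-V/def2-TZVP on geometries from B3LYP-D3(BJ)/def2-SVP in the gas phase and every barrier as measured from the separated molecules. On that footing the step has a barrier that comes to 2.4 kcal/mol in electronic energy above the separated molecules at ωB97M-V/def2-TZVP//B3LYP-D3(BJ)/def2-SVP in the gas phase.

Now walk up the kinds of energy, one at a time. Zero-point vibrations come in next, and the step has a barrier that comes to 4.5 kcal/mol in electronic energy with zero-point energy above the separated molecules at ωB97M-V/def2-TZVP//B3LYP-D3(BJ)/def2-SVP in the gas phase. The enthalpy of activation is the heat taken up at constant pressure in passing from the reactants to the transition state. Here the calculation arrives at a barrier that comes to 3.6 kcal/mol in enthalpy above the separated molecules at ωB97M-V/def2-TZVP//B3LYP-D3(BJ)/def2-SVP in the gas phase. Free energy is the next rung, where the step carries a barrier that comes to 18.0 kcal/mol in free energy (harmonic, 1 atm) above the separated molecules at ωB97M-V/def2-TZVP//B3LYP-D3(BJ)/def2-SVP in the gas phase. Then comes another treatment of the low modes, with a barrier that comes to 18.4 kcal/mol in free energy (low modes after Grimme, 1 atm) above the separated molecules at ωB97M-V/def2-TZVP//B3LYP-D3(BJ)/def2-SVP in the gas phase. Last comes the standard state, with a barrier that comes to 16.5 kcal/mol in free energy (low modes after Grimme, 1 M) above the separated molecules at ωB97M-V/def2-TZVP//B3LYP-D3(BJ)/def2-SVP in the gas phase. Each of these belongs to the same saddle point, read in another kind of energy.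

There is a second place to start the count: the two partners sitting together as a complex, a minimum of its own at the reactant end of the path. From there, the step has a barrier that comes to 8.2 kcal/mol in electronic energy above the complex of the two partners at ωB97M-V/def2-TZVP//B3LYP-D3(BJ)/def2-SVP in the gas phase. Beside it stands a barrier that comes to 10.9 kcal/mol in free energy (low modes after Grimme, 1 M) above the complex of the two partners at ωB97M-V/def2-TZVP//B3LYP-D3(BJ)/def2-SVP in the gas phase.

How far apart do the two zeros lie? Counted from the complex of the two partners the barrier in electronic energy at B3LYP-D3(BJ)/def2-SVP in the gas phase is 7.6 kcal/mol higher than counted from the separated molecules. One caution: in a basis of this size each partner borrows the other's basis functions once the two are close, which lowers the complex and the transition state by a few kcal/mol against the separated molecules (basis-set superposition).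

Now to where the step leads. The step has a -56.5 kcal/mol reaction energy in electronic energy between the minima at the two ends of the path at B3LYP-D3(BJ)/def2-SVP in the gas phase. The path shows a -63.4 kcal/mol reaction energy in electronic energy between the minima at the two ends of the path at ωB97M-V/def2-TZVP//B3LYP-D3(BJ)/def2-SVP in the gas phase.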